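The groups on the reacting atoms can be read from the reaction as drawn: `CC[C:6](C)=[C:3]=O.C[C:7]1=[CH:9]C1>>CC[C@:6]1(C)[C:3](=O)[C@H:9]2C[C@@:7]12C`. The step drawn here, read from left to right, is a [2+2] cycloaddition of a ketene with an alkene to a cyclobutanone.

In the ketene, C6 bears an ethyl group and a methyl group and carries no hydrogen. A double bond joins C6 to C3, and C3 bears a double bond to oxygen as well, which places C3 between two double bonds. C3 carries no other substituent. The alkene is a ring: a double bond joins C7 and C9, and a single methylene group links these two atoms a second time, closing a three-membered ring. Its two alkene carbons are not alike. C7 bears a methyl group and no hydrogen, whereas C9 bears one hydrogen and no substituent outside the ring.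

Four carbons take part in the change, two from each molecule, and no atom is lost from either. Two bonds form and, as drawn, none breaks. C6-C7 forms and joins the two carbons that each bear a methyl group. C3-C9 forms and joins the carbonyl carbon to the alkene carbon that bears the hydrogen. C6-C3 drops to a single bond, and C9-C7 drops to a single bond.

New in the product is a four-membered ring of C6, C3, C9 and C7, which shares C9-C7 with the three-membered ring. C3 is now a ring ketone carbon, and C6 is a ring carbon with its ethyl and methyl groups. The drawing defines the configuration at C6, C7 and C9.

Counted from the separated molecules; in this class two molecules meet at the saddle point; all at B3LYP-D3(BJ)/def2-SVP in the gas phase, the geometries and harmonic frequencies too. The energy that vibrations keep at absolute zero, the zero-point energy, differs between starting point and saddle point: that difference is added. A correction of +0.7 kcal/mol leads from 19.1 kcal/mol in electronic energy to 19.8 kcal/mol with zero-point energy. In the 86 reactions counted for this class the median correction is +1.4 kcal/mol, four in five from +0.9 kcal/mol to +1.9 kcal/mol. A margin of 0.5 kcal/mol around the electronic barrier plus 1.4 kcal/mol took in at least four in five of these reactions: keep it for a further reaction. Here: 19.1 kcal/mol plus 1.4 kcal/mol makes 20.5 kcal/mol, against 19.8 kcal/mol computed: 0.7 kcal/mol apart, outside the margin.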